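`C[C:9]([O:7][CH2:8][C:3](c1ccc(Br)cc1)=[CH2:2])=[S:6]`

How far along its path does the saddle point of this rearrangement lie, how does that go with the reaction energy, and does the step go with its class?

The ring of atoms in which the bonds change runs S6, C9, O7, C8, C3, C2 and back to S6: six reacting atoms, a ring at the saddle point of the reaction `C[C:9]([O:7][CH2:8][C:3](c1ccc(Br)cc1)=[CH2:2])=[S:6]>>C[C:9](=[O:7])[S:6][CH2:2][C:3](c1ccc(Br)cc1)=[CH2:8]`, and its shape there is chair. The step drawn here, read from left to right, is a concerted [3,3] rearrangement of an O-allylic thiono compound to the S-allylic thiolo compound.

On the left stands a thionoester. C9 carries a methyl group, a double bond to S6 and a single bond to O7. O7 is joined to the methylene carbon C8, C8 is joined to C3, and C3 carries a double bond to the terminal methylene carbon C2. On the right stands a thioester. C9 carries the same methyl group, now with a double bond to O7 and a single bond to S6. S6 is joined to C2, C2 is joined to C3, and C3 carries a double bond to C8, now the terminal methylene carbon.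

Between these two structures S6-C2 forms, joining the sulfur to the other end of the allyl unit, and O7-C8 breaks, parting the oxygen from its carbon. C9-O7 rises to a double bond, and S6-C9 drops to a single bond. C8-C3 rises to a double bond, and C3-C2 drops to a single bond. The carbon-sulfur double bond of the reactant is gone in the product, and a carbon-oxygen double bond stands in its place.

Now the groups at the reacting atoms. C3, the middle carbon of the allyl unit, bears a phenyl group with a bromine atom para to C3, on both sides of the reaction. C9 bears its methyl group on both sides. C8 and C2 carry two hydrogen atoms each, on both sides, and O7 and S6 bear no further group.

The two bonds to watch are S6-C2 and O7-C8, and the question is where between the two ends of the path the saddle point stands.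

Counted from the minimum at the reactant end of the path, the energies are electronic, at B3LYP-D3(BJ)/def2-SVP in the gas phase; how far a bond has come is measured by the share made of its change in Wiberg bond order from end to end of the path. The step has a barrier of 29.0 kcal/mol and a reaction energy of -11.7 kcal/mol. At the saddle point S6-C2 measures 2.58 Å (bond order 0.30) and O7-C8 measures 1.89 Å (bond order 0.44). 40%: so far, on the mean, the two forming and breaking bonds have come at the saddle point; over 205 steps of the class, computed alike, the median is 42%, and the middle eight tenths run from 40% to 44%: this step lies at the lower edge of that span, within a point of its end. Halved at the median of their reaction energies, -11.7 kcal/mol, these steps show a median of 41% at the saddle points of the more downhill half and of 43% in the other half: 2 points apart, the more downhill half the less far along, but step by step the tie is weak (a correlation of +0.47 between reaction energy and progress; under +0.50): in this class the two halves do not part clearly; this step is of the more downhill half. Three classes computed alike, in the order of their median reaction energies, each with that median and with the median of how far the bonds have come at its saddle points: an addition of a singlet carbene to an alkene (cyclopropanation), 40 steps: -47.4 kcal/mol, 34%; this step's class, 205 steps: -11.7 kcal/mol, 42%; a [1,5]-sigmatropic shift of an acyl group around a cyclopentadiene ring, 184 steps: -2.7 kcal/mol, 49%. Over the steps of this step's class the bond in S6-C2's place is the further along at the saddle point in 0 of every 100, the one in O7-C8's place in 77; in 23 the two are level or no call can be made; in this step O7-C8 is the further along. Eight of ten or more of the steps of this step's class keep within 2 points of its median; allow for as much on a next step of the class.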